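Look at the groups before anything happens. The benzene ring of `C=CCOc1cccc(CO)c1` bears two substituents, meta to each other: an allyl ether oxygen and a hydroxymethyl group. Here is the step as drawn, with its labels: `OC[c:11]1[cH:3]cc[c:10]([O:9][CH2:8][CH:2]=[CH2:7])[cH:4]1>>OC[C:11]1=[CH:3]C=C[C:10](=[O:9])[C@@H:4]1[CH2:7][CH:2]=[CH2:8]`. The step drawn here, read from left to right, is a Claisen-type [3,3]-sigmatropic rearrangement of an allyl vinyl or allyl aryl ether, sulfide or amine.

Which atoms take part? Start at the ether oxygen, O9. It is bonded to the ring carbon C10 on one side and to the methylene carbon C8 on the other. C8 carries C2, and C2 is double-bonded to the terminal methylene carbon C7. Now go round the ring from C10 to its neighbour C4, a ring carbon with one hydrogen. C4 stands between the two substituted ring carbons: C10 with the oxygen, and C11 with the hydroxymethyl group. C11 has C3, another ring carbon with one hydrogen, as its other neighbour. No bond of the hydroxymethyl group changes.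

What changes, then? C4-C7 forms, a new carbon-carbon bond from the ring to the far end of the allyl unit. O9-C8 breaks. C10-O9 rises to a double bond and C8-C2 rises to a double bond, while C2-C7 drops to a single bond. In the ring, C4-C10 and C11-C4 drop to single bonds, and C3-C11 rises to a double bond. At the saddle point, C4, C10, O9, C8, C2 and C7 form a six-membered ring with a boat shape, and C3-C11 lies outside it.

And the product? In `[CH2:8]=[CH:2][CH2:7][C@H:4]1[C:10](=[O:9])C=C[CH:3]=[C:11]1CO` the ring is a ketone with C10 as its carbonyl carbon. C4 is a tetrahedral ring carbon bearing one hydrogen and the allyl group, and C8 is the new terminal methylene carbon.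

On geometries from B3LYP-D3(BJ)/def2-SVP throughout: electronic energies in the gas phase, with barriers from the reactant at its lowest located minimum. This step's barrier reads 40.9 kcal/mol at B3LYP/def2-SVP and 37.5 kcal/mol at B3LYP-D3(BJ)/def2-SVP, a move by -3.4 kcal/mol. Its class, 2,091 steps computed alike, has a median of -3.3 kcal/mol for that change, with eight of ten from -5.2 kcal/mol to -1.6 kcal/mol: this step lies inside that span. The barrier at B3LYP/def2-SVP with the class's median added came within 1.9 kcal/mol of the barrier at B3LYP-D3(BJ)/def2-SVP in eight of ten or more of these steps: allow for as much on a next step of the class. Tried on this step: 37.6 kcal/mol expected, 37.5 kcal/mol found at B3LYP-D3(BJ)/def2-SVP: off by 0.1 kcal/mol, inside the allowance.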